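`CC(C)[C:5]#[N+:3][O-:4].FC(F)(F)[C:7]#[CH:6]>>CC(C)[c:5]1[n:3][o:4][cH:6][c:7]1C(F)(F)F`

`Fc1ccc([C:5]#[N+:3][O-:4])cc1.FC(F)(F)[C:7]#[CH:6]>>Fc1ccc(-[c:5]2[n:3][o:4][cH:6][c:7]2C(F)(F)F)cc1`

Read from left to right, both reactions drawn here are of one class: each is a 1,3-dipolar cycloaddition of a nitrile oxide to an alkyne.

The single change between the two structures is the group on C5: an isopropyl group in the isopropyl member, a 4-fluorophenyl group in the 4-fluorophenyl member. That group is bonded directly to C5, an atom that gains a bond in the reaction. In the 4-fluorophenyl group, fluorine stands on the ring carbon opposite the one attached to C5, further off from the reacting atoms. In both members one reactant is a nitrile oxide, the chain C5-N3-O4, with C5 triply bonded to N3, a formal positive charge on N3 and a formal negative charge on O4. The other reactant, identical in both members, is a terminal alkyne: C6 carries hydrogen, C7 carries a trifluoromethyl group, and C7-C6 is the triple bond. Two bonds form, C5-C7 and O4-C6, and no bond breaks as drawn. C5-N3 drops to a double bond, and C7-C6 drops to a double bond. The new ring has five atoms, joined in the sequence C5, N3, O4, C6, C7. The products are isoxazoles: O4 and N3 are neighbours in the ring, the varied group stays on C5, the trifluoromethyl group on C7 stands on the adjacent ring atom, and C6 bears the hydrogen.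

Two barriers that lie 1.0 kcal/mol or less apart count as too close to call; the zero of both barriers is the separated molecules; both levels use one set of geometries, optimised at B3LYP-D3(BJ)/def2-SVP; the barriers are given in electronic energy, in the gas phase.

The isopropyl member's barrier stands at 4.7 kcal/mol and the 4-fluorophenyl member's at 6.7 kcal/mol at B3LYP-D3(BJ)/def2-SVP; the gap is 2.0 kcal/mol, and the lower barrier is the isopropyl member's.

At B3LYP-D3(BJ)/def2-TZVP the calculation gives 8.7 kcal/mol for the isopropyl member and 10.3 kcal/mol for the 4-fluorophenyl member; between the two lies a gap of 1.6 kcal/mol, the isopropyl member being the lower.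

The barriers move by +4.0 kcal/mol for the isopropyl member and by +3.6 kcal/mol for the 4-fluorophenyl member between B3LYP-D3(BJ)/def2-SVP and B3LYP-D3(BJ)/def2-TZVP; with its sign, as the 4-fluorophenyl member's barrier less the isopropyl member's, the gap reads +2.0 kcal/mol and then +1.6 kcal/mol: a move of 0.4 kcal/mol.

Over 182 counted pairs, made of 139 reactions of this class, a barrier's move has a median size of 2.6 kcal/mol, a gap's move one of 0.3 kcal/mol, and eight of ten gaps move by no more than 0.8 kcal/mol; the order that is called at B3LYP-D3(BJ)/def2-SVP, in 99 pairs, stands at B3LYP-D3(BJ)/def2-TZVP in 88, is turned round in none and is too close to call in 11; this pair is one of those counted.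

When a further pair of the class is taken up, carry the gap over from B3LYP-D3(BJ)/def2-SVP to B3LYP-D3(BJ)/def2-TZVP unchanged and allow 0.8 kcal/mol, which covers eight cases of ten; a single barrier is another matter: its median move, 2.6 kcal/mol, is at least twice the gap's, 0.3 kcal/mol; what is counted is what the change of level does to a pair's gap, not the error of either level.

With 0.4 kcal/mol, the move of this pair's gap lies within the allowance of 0.8 kcal/mol; the order of the two holds, with the isopropyl member the lower at B3LYP-D3(BJ)/def2-SVP as at B3LYP-D3(BJ)/def2-TZVP.

How often such an estimate holds was counted on some computed cases of the class; for further cases it may hold less often.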